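`CCOC[CH2:5][N+:8]#[C-:3]`

C5-C3 has to be made and C5-N8 has to be broken, and the drawing holds both: `CCOC[CH2:5][N+:8]#[C-:3]>>CCOC[CH2:5][C:3]#[N:8]`.

As drawn, from left to right, this step is a rearrangement of an isocyanide to a nitrile.

Take the left side of the scheme from the reacting end. C3 is the terminal carbon of the isocyanide: it carries a formal negative charge, bears no hydrogen and has one neighbour, N8. N8 carries a formal positive charge and has two neighbours, C3 through a triple bond and C5 through a single bond. C5 is a methylene carbon with two hydrogens. Its other neighbour is a second methylene carbon, and that one is bonded to the ether oxygen. An ethyl group completes the chain on that oxygen. The molecule is an open chain with no ring anywhere, the isocyanide group at one end and the ethyl group at the other.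

In this step one bond forms and one breaks. C5-N8 breaks; it is the single bond between the chain and the nitrogen. C5-C3 forms; this new bond joins the chain to the carbon that carried the negative charge. The triple bond between C3 and N8 stands on both sides of the arrow. The ether oxygen, the ethyl group and the methylene carbon next to the oxygen have no part in the bond changes, and C5 keeps its two hydrogens.

The product, `CCOC[CH2:5][C:3]#[N:8]`, is a nitrile: C3 now bears C5 and N8, N8 is the terminal atom with C3 as its one neighbour, and the two formal charges are gone.

Gas phase, electronic energies, barriers from the reactant at its lowest located minimum; the geometries come from B3LYP-D3(BJ)/def2-SVP.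

At B3LYP/def2-SVP this step's barrier is 45.5 kcal/mol, at B3LYP-D3(BJ)/def2-SVP 44.6 kcal/mol: a move by -0.9 kcal/mol.

The 192 steps of its class computed alike show +0.2 kcal/mol in the median for that change, eight of ten between -0.1 kcal/mol and +0.4 kcal/mol: this step lies under the lower end of that span.

Between B3LYP/def2-SVP and B3LYP-D3(BJ)/def2-SVP the class's median move is small, +0.2 kcal/mol: on a next step of this class computed alike it is the allowance that counts: 0.3 kcal/mol around the barrier at B3LYP/def2-SVP with the median added, as in eight of ten or more of these steps.

This step's own sum, 45.7 kcal/mol, misses its barrier at B3LYP-D3(BJ)/def2-SVP by 1.1 kcal/mol: more than the allowance.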